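`Cl[C:5]#[N+:9][O-:2].FC(F)[C:4](C(F)(F)F)=[O:1]`

One position varies in this series: the group on C5. Four groups are tried there: chloro, trifluoromethyl, hydrogen and bromo. Everything else stays the same from member to member, including the partner `[O:1]=[C:4](C(F)F)C(F)(F)F`, whose C4 carries a difluoromethyl group and a trifluoromethyl group beside its double bond to O1.

What do the members share? The chloro member shows it, drawn with labels on its reacting atoms: `Cl[C:5]#[N+:9][O-:2].FC(F)[C:4](C(F)(F)F)=[O:1]>>FC(F)[C@:4]1(C(F)(F)F)[O:2][N:9]=[C:5](Cl)[O:1]1`. Two bonds form, C5-O1 and O2-C4, and the reacting atoms form a ring of five atoms at the transition state. O1-C4, drawn double in the partner, drops to a single bond. C5-N9 is drawn triple in `[O-:2][N+:9]#[C:5]Cl` and double in the product `FC(F)[C@:4]1(C(F)(F)F)[O:2][N:9]=[C:5](Cl)[O:1]1`. That product holds a five-membered ring: read around it from C4, the atoms are O2, N9, C5 and O1.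

What differs, and where does it sit? The group that varies stands directly on C5, one of the two carbons that take up a new bond to oxygen. In the product it stands on the ring carbon between N9 and O1. As drawn, the members fall into three sets by the atom joined to C5: a halogen in the chloro member and in the bromo member `[O-][N+]#CBr`, a carbon in the trifluoromethyl member `[O-][N+]#CC(F)(F)F`, and a hydrogen in the hydrogen member `C#[N+][O-]`. The ring size, the bonds that form and the atoms that take them up are the same in all four.

How high is the barrier for each group? The level is ωB97M-V/def2-TZVP//B3LYP-D3(BJ)/def2-SVP in the gas phase and the energies are given in electronic energy, unless something else is named; a barrier is counted from the separated molecules. The four groups line up, in rising order of the barrier in electronic energy above the separated molecules at ωB97M-V/def2-TZVP//B3LYP-D3(BJ)/def2-SVP in the gas phase: the chloro member, 1.4 kcal/mol; the bromo member, 3.0 kcal/mol; the hydrogen member, 7.2 kcal/mol; the trifluoromethyl member, 8.4 kcal/mol. The series covers a range of 7.0 kcal/mol between the lowest and the highest value of the barrier in electronic energy above the separated molecules at ωB97M-V/def2-TZVP//B3LYP-D3(BJ)/def2-SVP in the gas phase in the series.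

Where on the path does the transition state stand, and how far have the new bonds come there? Bond orders are Wiberg bond orders in the IAO basis and charges are IAO charges, at B3LYP-D3(BJ)/def2-SVP. The transition state is early in all four members. Going through the groups, the two forming bonds have made 27% of their change in bond order on average at the transition state of the chloro member, while the two forming bonds have made 30% of their change in bond order on average at the transition state of the hydrogen member. For the remaining pair, the two forming bonds have made 29% of their change in bond order on average at the transition state of the trifluoromethyl member, and the two forming bonds have made 29% of their change in bond order on average at the transition state of the bromo member.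

How evenly do the two forming bonds change from group to group? In rising order of the synchronicity at the transition state: the chloro member, 0.89, and the bromo member, 0.90, about the same; the hydrogen member, 0.96, and the trifluoromethyl member, 0.98, about the same.

Which other quantity changes from member to member along with the barrier? Three candidates remain to be asked about, one at a time: a charge, the reaction energy and a distance.

What charge does C5 carry at the transition state? In rising order of the charge on C5 at the transition state: the bromo member, 0.02 e, and the hydrogen member, 0.04 e, about the same; the chloro member, 0.08 e; the trifluoromethyl member, 0.12 e. Does the charge on C5 go along with the barrier here? Among the four members, in three of the five pairs that differ in both, the lower barrier in electronic energy above the separated molecules at ωB97M-V/def2-TZVP//B3LYP-D3(BJ)/def2-SVP in the gas phase goes with the less positive charge on C5 at the transition state, in the other two with the more positive: the two do not go one way together; in one further pair the barrier differs though that charge does not.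

Now the reaction energies. In rising order of the reaction energy in electronic energy between the separate, relaxed molecules of the two sides at ωB97M-V/def2-TZVP//B3LYP-D3(BJ)/def2-SVP in the gas phase: the chloro member, -52.7 kcal/mol; the bromo member, -49.5 kcal/mol; the trifluoromethyl member, -46.5 kcal/mol; the hydrogen member, -44.8 kcal/mol. Does the reaction energy go along with the barrier here? Among the four members, in five of the six pairs that differ in both, the lower barrier in electronic energy above the separated molecules at ωB97M-V/def2-TZVP//B3LYP-D3(BJ)/def2-SVP in the gas phase goes with the lower reaction energy between the separate, relaxed molecules of the two sides, in the other one with the higher.

How long is the forming bond C5-O1 at the transition state? In rising order of the length of C5-O1 at the transition state: the trifluoromethyl member, 1.97 Å, and the hydrogen member, 1.98 Å, about the same; the bromo member, 2.02 Å, and the chloro member, 2.04 Å, about the same. Does this distance go along with the barrier here? Among the four members, in every pair that differs in both, the lower barrier in electronic energy above the separated molecules at ωB97M-V/def2-TZVP//B3LYP-D3(BJ)/def2-SVP in the gas phase goes with the longer C5-O1 distance at the transition state; in two further pairs the barrier differs though that distance does not.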